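The bonds to be made and broken are read off the labelled reaction `C[Si](C)(C)C[C:2]1=[C:4](C)[C:10](=[O:6])[C:5](=[O:3])[O:9]1>>C[Si](C)(C)C[C:2]([C:4](C)=[C:10]=[O:6])=[O:9].[C-:5]#[O+:3]`. As drawn, from left to right, this step is a loss of carbon monoxide from a furan-2,3-dione to an alpha-oxoketene. Two bonds break, O9-C5 and C5-C10, and both of them end at C5; every other change in the step is one of bond order. The reactant `C[Si](C)(C)C[C:2]1=[C:4](C)[C:10](=[O:6])[C:5](=[O:3])[O:9]1` is a five-membered ring of four carbon atoms and one oxygen atom. O9 is that oxygen, and it links C2 to C5. C2 and C4 share the one carbon-carbon double bond of the ring. C2 carries a trimethylsilylmethyl group, a methylene carbon bound to a silicon atom with three methyl groups on it, and C4 carries a methyl group. C10 and C5 are neighbours in the ring, and each is a carbonyl carbon: O6 is bound to C10 and O3 to C5. C5 is the carbonyl carbon of a cyclic ester, with O9 as its ring oxygen, and C10 is that of a ketone, bonded to C4 and C5. The silicon atom, its methyl groups and the methyl group on C4 are untouched by the bonds that change. With C5 gone from the ring, C5-O3 becomes the triple bond of carbon monoxide `[C-]#[O+]`. O9-C2 rises to a double bond, C4-C2 drops to a single bond and C10-C4 rises to a double bond. The open chain `C[Si](C)(C)C[C:2]([C:4](C)=[C:10]=[O:6])=[O:9]` is new: C2 now bears O9 as a ketone oxygen, and C4, with its methyl group, ends in the ketene unit through C10, which is bonded to C4 and O6 alone. Geometries from B3LYP-D3(BJ)/def2-SVP; on them electronic energies in the gas phase, barriers from the reactant at its lowest located minimum. -0.9 kcal/mol: by so much this step's barrier moves from M06-2X/def2-TZVP, 32.6 kcal/mol, to ωB97M-V/def2-TZVP, 31.7 kcal/mol. For that change the class's median is -1.0 kcal/mol over 219 steps computed alike; eight of ten lie between -1.5 kcal/mol and -0.4 kcal/mol; this step lies inside that span. A next step of this class computed alike: its barrier at M06-2X/def2-TZVP plus the class's median, give or take 0.6 kcal/mol, is what to expect at ωB97M-V/def2-TZVP: it held in eight of ten or more of these steps. Tried on this step: 31.6 kcal/mol expected, 31.7 kcal/mol found at ωB97M-V/def2-TZVP: off by 0.1 kcal/mol, inside the allowance.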